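The drawn reaction is `[CH2:5]=[O+:2][O-:4].N#CC(C#N)C[OH:1]>>N#CC(C#N)C[O:1][CH2:5][O:2][OH:4]`. On one side, the methylene end C5 is double-bonded to O2, which carries the positive formal charge and is joined to O4, which carries the negative formal charge. C5 bears only hydrogen besides. On the other side, O1 is a hydroxyl oxygen holding H1. It is bonded to a methylene group, and the next carbon along bears two cyano groups. As drawn, from left to right, this step is an addition of the O-H bond of a single water or alcohol molecule across a carbonyl oxide, computed in the gas phase. In the discussion below, partner A is `[CH2:5]=[O+:2][O-:4]`, which bears O2, O4 and C5, and partner B is `N#CC(C#N)C[OH:1]`, which bears O1 and H1.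

The structures fix what has to change. C5-O1 forms, O4-H1 forms and O1-H1 breaks, so H1 passes from one oxygen to the other while the hydroxyl oxygen attaches to the methylene end. In the product, C5-O2 drops to a single bond. Several questions stay open from the drawing alone. Do these changes run in a single stage along the path, or in separate stages? Does the saddle point stand closer to the reactants or to the product? Which partner gives up electrons, and what does it cost to bend each one into shape?

The optimised saddle point has lengths of 2.12 Å for C5-O1 and 1.34 Å for O4-H1 and 1.13 Å for O1-H1 at the transition state. To follow the bonds beyond their lengths, note that charges are IAO charges and bond orders are Wiberg bond orders in the IAO basis, at B3LYP-D3(BJ)/def2-SVP. The structure carries a bond order of 0.29 for C5-O1 at the transition state, a bond order of 0.36 for O4-H1 and a bond order of 0.53 for O1-H1. How far has each bond come? At the transition state, C5-O1, O4-H1 and O1-H1 are about equally far along, and the three forming and breaking bonds have made 28% of their change in bond order on average at the transition state. The transition state is early. In the calculation, along the path the bonds change in one stage. Along the path O4-H1 and O1-H1 change together.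

Now the electrons. Partner A has given up 0.03 e of charge at the transition state, and partner B has taken up 0.03 e of charge at the transition state. Turning to the frontier orbitals of the separate partners, the gap from the HOMO of partner A to the LUMO of partner B at B3LYP-D3(BJ)/def2-SVP, 6.1 eV, and the gap from the HOMO of partner B to the LUMO of partner A at B3LYP-D3(BJ)/def2-SVP, 6.1 eV, are about the same.

The energies come next, and what follows is electronic energy at ωB97X-D/def2-TZVP on geometries from B3LYP-D3(BJ)/def2-SVP in the gas phase, with each barrier counted from the separated molecules, wherever nothing else is named. What does the bending cost? The electronic distortion energy of partner B at B3LYP-D3(BJ)/def2-SVP in the gas phase, 13.9 kcal/mol, is larger than that of partner A, 10.8 kcal/mol. Against that cost stands an electronic interaction energy of -35.2 kcal/mol between the two distorted partners at the transition state at B3LYP-D3(BJ)/def2-SVP in the gas phase.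

How high is the step? The calculation places the saddle point at a barrier that comes to -4.3 kcal/mol above the separated molecules, in electronic energy at ωB97X-D/def2-TZVP//B3LYP-D3(BJ)/def2-SVP in the gas phase. Beside it stands a barrier that comes to 10.4 kcal/mol above the complex of the two partners, in electronic energy at ωB97X-D/def2-TZVP//B3LYP-D3(BJ)/def2-SVP in the gas phase. Counted from the separated molecules this barrier is negative: the two first bind to a complex 14.7 kcal/mol below them, and the saddle point still lies below where they started. Where does the step end? It closes with a reaction energy of -52.0 kcal/mol between the separate, relaxed molecules of the two sides, in electronic energy at ωB97X-D/def2-TZVP//B3LYP-D3(BJ)/def2-SVP in the gas phase.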